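The question is this: with the geometries of one step held at a single level, how far does its barrier differ from one level of theory to the next?

In `COC[N:2]=[N+:9]=[N-:8].N#C[C:7]#[C:5]C#N>>COC[n:2]1[n:9][n:8][c:5](C#N)[c:7]1C#N`, N2 of the left-hand molecule carries a methoxymethyl group. N2 is bonded to N9, which is drawn with a positive formal charge, and N9 is bonded to the terminal N8, which is drawn with a negative one. In the right-hand molecule, C7 and C5 are joined by a triple bond, and each of these two carbons carries a cyano group. Two bonds form: N2-C7 and N8-C5. The product has a five-membered ring. Its ring atoms run N2, N9, N8, C5, C7 and back to N2, with a cyano group on each ring carbon and the methoxymethyl group on N2.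

As drawn, from left to right, this step is a 1,3-dipolar cycloaddition of an azide to an alkyne.

The saddle point of this step and the minima on both sides were optimised at B3LYP-D3(BJ)/def2-SVP in the gas phase. Every other level here is a single point on those geometries. Two questions are open. What does going to each other level do to the barrier? And what value does the barrier take at each level?

For all that comes next, unless something else is named, an energy here is an electronic energy at B3LYP-D3(BJ)/def2-SVP in the gas phase and a barrier is counted from the separated molecules.

The levels are taken one functional after another, and within one functional one basis set after another. Set against B3LYP-D3(BJ)/def2-SVP, B3LYP/6-31G(d)//B3LYP-D3(BJ)/def2-SVP raises the barrier, counted from the separated molecules, by 6.9 kcal/mol; both barriers are in electronic energy in the gas phase. Next in line, set against B3LYP-D3(BJ)/def2-SVP, B3LYP-D3(BJ)/6-31G(d)//B3LYP-D3(BJ)/def2-SVP moves the barrier, counted from the separated molecules, by 0.4 kcal/mol: the two values count as about the same; both barriers are in electronic energy in the gas phase. Turning to the next functional, set against B3LYP-D3(BJ)/def2-SVP, M06-2X/6-31G(d)//B3LYP-D3(BJ)/def2-SVP raises the barrier, counted from the separated molecules, by 2.4 kcal/mol; both barriers are in electronic energy in the gas phase. With that functional on a different basis set, set against B3LYP-D3(BJ)/def2-SVP, M06-2X/def2-TZVP//B3LYP-D3(BJ)/def2-SVP raises the barrier, counted from the separated molecules, by 5.9 kcal/mol; both barriers are in electronic energy in the gas phase. The remaining functional comes with the basis set of the geometry's own level, and set against B3LYP-D3(BJ)/def2-SVP, ωB97X-D/def2-SVP//B3LYP-D3(BJ)/def2-SVP raises the barrier, counted from the separated molecules, by 2.4 kcal/mol; both barriers are in electronic energy in the gas phase.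

Now the barriers themselves, in the same order of levels, with the geometry's own level at the head. The barrier in electronic energy above the separated molecules in the gas phase, always with the saddle point and the minima on both sides as optimised at B3LYP-D3(BJ)/def2-SVP, comes to 10.2 kcal/mol at B3LYP-D3(BJ)/def2-SVP, 17.1 kcal/mol at B3LYP/6-31G(d), 9.8 kcal/mol at B3LYP-D3(BJ)/6-31G(d), 12.6 kcal/mol at M06-2X/6-31G(d), 16.1 kcal/mol at M06-2X/def2-TZVP and 12.6 kcal/mol at ωB97X-D/def2-SVP.

What energy lies between the two sides of the step, level by level? The step comes out with a reaction energy of -69.1 kcal/mol in electronic energy between the separate, relaxed molecules of the two sides at B3LYP-D3(BJ)/def2-SVP in the gas phase. Next stands a reaction energy of -63.3 kcal/mol in electronic energy between the separate, relaxed molecules of the two sides at B3LYP/6-31G(d)//B3LYP-D3(BJ)/def2-SVP in the gas phase. Then comes a reaction energy of -69.8 kcal/mol in electronic energy between the separate, relaxed molecules of the two sides at B3LYP-D3(BJ)/6-31G(d)//B3LYP-D3(BJ)/def2-SVP in the gas phase. The following entry is a reaction energy of -76.4 kcal/mol in electronic energy between the separate, relaxed molecules of the two sides at M06-2X/6-31G(d)//B3LYP-D3(BJ)/def2-SVP in the gas phase. After it stands a reaction energy of -69.6 kcal/mol in electronic energy between the separate, relaxed molecules of the two sides at M06-2X/def2-TZVP//B3LYP-D3(BJ)/def2-SVP in the gas phase. The remaining value is a reaction energy of -78.3 kcal/mol in electronic energy between the separate, relaxed molecules of the two sides at ωB97X-D/def2-SVP//B3LYP-D3(BJ)/def2-SVP in the gas phase.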